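We start at the whiteboard with the groups that flank the bond between the pyrazole and the benzene ring, and we draw them in place: `COc1cc(C(=O)c2c[n:1][n:5](-[c:3]3[cH:2]ccc[c:4]3[CH3:7])[c:8]2[NH2:6])cc(OC)c1OC`. Next to the axis, C8 bears an amino group, N1 is bare, C4 bears a methyl group and C2 bears a hydrogen. The bond we turn is N5-C3, with the pyrazole at its N5 end and the benzene ring at its C3 end. The motion is a biaryl-type turn through the plane. Going through the plane brings C8 past C2 and N1 past C4. The other way through the plane, with C8 facing C4, was not computed.

Before any calculation, we reason from the drawing alone. At the start the amino group and the methyl want to avoid each other, and the weak conjugation between the nitrogen and the phenyl ring cannot compete, so we expect the rings to sit well twisted, perhaps with H6 tipped slightly towards the phenyl face. On the methyl side of the flat form, we see the H7 hydrogens meeting N1, a small and mildly attractive site with only a lone pair, and we charge that contact little. We take the amino group against C2 and H2 as the main clash, eased as the pyrazole splays its substituents outward and the amino group pyramidalises and bends away. We also note that conjugation into the carbonyl on the neighbouring ring carbon holds the amino group partly flat, so it gives way less freely and H6 stays close to H2. Flattening regains some conjugation between the rings, which we let offset part of the strain, and adding these effects we forecast a barrier of middling height. We treat the trimethoxybenzoyl group as remote, acting only through electronics.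

Now we turn to the calculation and set out our bookkeeping. Energies are electronic, for the gas phase, and a barrier counts from the starting minimum; a free energy is named as such. The neural network potential OrbMol v2 was trained to reproduce ωB97M-V/def2-TZVPD; only one starting conformer was followed. We compare the ends first. 0.4 kcal/mol in electronic energy parts the two ends, which count as level. In free energy the end lies at 0.1 kcal/mol against the start. Next we follow the ring planes along the path. The angle between the two ring planes is about 60° in the starting form, 10° at the top of the barrier and about 65° in the final form. For the twist at the start the guess was 65°, about 5° too wide. We walk along the edge where C8 meets C2. The nearest approach on that side is H6···H2 at 1.75 Å. Then we cross to the edge where N1 meets C4. The nearest approach on that side is N1···H7 at 2.47 Å. The torsion angle C8-N5-C3-C4 measures 169° at the top of the barrier. The bond itself and the angle at N5 go on the board next. At the top of the barrier N5-C3 comes to 1.43 Å; it is 1.42 Å in the starting form and 1.42 Å in the final form. The angle C8-N5-C3 is 127° in the starting form, 131° at the top of the barrier and 127° in the final form. Finally we write down the energy of the crossing: the turn passes a saddle point 10.9 kcal/mol above the start in electronic energy, and the same crossing carries a free energy barrier of 12.7 kcal/mol at 298 K, low modes after Grimme. We set our forecast beside that figure. The guess for the barrier, 6.0 kcal/mol, lay 4.9 kcal/mol too low.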